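Left side, groups first. `CO[B:2](OC)[CH2:3]/[CH:6]=[CH:1]/Cl` is a dimethyl allylboronate: boron B2 carries two methoxy groups and sits on the methylene carbon C3, while a chlorine sits on C1, at the other end of the C1-C6 double bond, drawn trans to C3. Its partner `FC[CH:5]=[O:4]` is fluoroacetaldehyde: the aldehyde carbon C5 carries a fluoromethyl group and is double-bonded to O4. Right side, one molecule: `CO[B:2](OC)[O:4][C@H:5](CF)[C@H:1](Cl)[CH:6]=[CH2:3]`, a borate ester with a terminal vinyl group. The step drawn here, read from left to right, is an allylboration of an aldehyde. Two bonds form and one breaks. New on the product side are C1-C5, between the chlorine-bearing carbon of the boronate and the aldehyde carbon, and B2-O4, between boron and the aldehyde oxygen. C3-B2 breaks, and in the product boron has no bond to carbon. The allyl unit is transposed: C1-C6 drops to a single bond, C6-C3 rises to a double bond, and C3 ends as the terminal methylene of the vinyl group. O4-C5 drops to a single bond. The new bond C1-C5 joins two stereocentres as drawn, with the chlorine on C1 and the fluoromethyl group on C5. The class is one in which two molecules become one; the level is B3LYP-D3(BJ)/def2-SVP in the gas phase, for geometries and harmonic frequencies too; both reaction energies are taken between the separate, relaxed molecules of the two sides, the reactant side's energy being taken off the product side's; each species counts as an ideal gas at 1 atm, 298.15 K. The correction of this step is +17.5 kcal/mol: its reaction energy is -49.4 kcal/mol in electronic energy and -31.9 kcal/mol in free energy. Two molecules end as one, so free motion has turned into vibration: the entropy term alone comes to +14.0 kcal/mol; beside the entropy term stands +3.5 kcal/mol of zero-point energy and thermal enthalpy. Whatever the class, over 22,021 computed steps in which two molecules become one, the largest with 28 non-hydrogen atoms, +18.1 kcal/mol is the median correction, and from +16.1 kcal/mol to +19.7 kcal/mol lie four in five; so a step of no known class is estimated by its electronic reaction energy plus 18.1 kcal/mol, with 2.0 kcal/mol as the margin. The margin is too narrow for some kinds of joining, though, whose correction is only about 15 kcal/mol. For the 98 steps counted in this class alone the correction has a median of +16.9 kcal/mol and spans +15.9 kcal/mol to +18.5 kcal/mol in four cases of five; this step's own correction lies inside that range. To estimate the reaction energy in free energy of a further step of this class, add 16.9 kcal/mol to its electronic reaction energy and allow 1.6 kcal/mol (how far that range reaches from its median); the two margins come from how far the corrections scatter; the error of the level itself is in neither. The coarser rule, worked on this step, gives -31.3 kcal/mol where the calculation has -31.9 kcal/mol: 0.6 kcal/mol apart, inside the coarser rule's margin of 2.0 kcal/mol. By the class's median, -49.4 kcal/mol plus 16.9 kcal/mol, the estimate for this step is -32.5 kcal/mol: a gap of 0.6 kcal/mol to the computed -31.9 kcal/mol, inside the class's margin of 1.6 kcal/mol; the two estimates are equally close.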